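Let us begin with what the forecaster had in front of it: the structures, the bonds that change, the level, the medium and the question to answer. No number of the calculation reached it: no energy, no distance, no bond order.

We write the step on the board: `C[C:6](C)(/[CH:5]=[CH:3]/C1OCCO1)[O:4][C:1]#[N:8]>>C[C:6](C)=[CH:5][C@@H:3](C1OCCO1)[N:8]=[C:1]=[O:4]`.

The step drawn here, read from left to right, is a [3,3]-sigmatropic rearrangement of an allylic cyanate or thiocyanate to an isocyanate or isothiocyanate.

Let us read the left side. C6 carries two methyl groups and O4, and O4 is joined to C1, which ends in a triple bond to N8. From C6 the chain runs on through C5 to C3, with a double bond between C5 and C3, and C3 carries the acetal ring. On the right side N8-C3 forms and O4-C6 breaks. The double bond now lies between C6 and C5, and the cyano group has become an isocyanate, with double bonds from C1 to N8 and to O4. Count around the loop from C6 through O4, C1, N8, C3 and C5, and we get a ring of six atoms.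

What should such a step cost, and what should its saddle point look like? The forecaster reasoned that the isocyanate would be much more stable than the cyanate. With so large a driving force the forecaster expected an early transition state. The forecaster pictured O4-C6 as stretched at that point and N8-C3 as still long. The forecaster thought that the tertiary centre at C6 should weaken O4-C6, and that the new alkene should help. From the weak bond and the large driving force, the barrier should lie below that of an all-carbon shift. The forecaster guessed one value for the barrier and one distance for each of the two bonds.

Now we turn to the calculation. The optimised saddle point has a single imaginary frequency of 198i cm-1. Of the stretching of the two forming and breaking bonds in the imaginary mode, O4-C6 makes up 53%. The path has a single stage.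

We can now put energies on the board. For everything on this board, unless the sentence names something else, read every energy as electronic energy at ωB97M-V/def2-TZVP on geometries from B3LYP-D3(BJ)/def2-SVP in the gas phase and every barrier as measured from the minimum at the reactant end of the path. The climb comes out as a 16.7 kcal/mol barrier in electronic energy above the minimum at the reactant end of the path at ωB97M-V/def2-TZVP//B3LYP-D3(BJ)/def2-SVP in the gas phase. The blind forecast of 22.0 kcal/mol for the barrier in electronic energy above the minimum at the reactant end of the path at ωB97M-V/def2-TZVP//B3LYP-D3(BJ)/def2-SVP in the gas phase turned out 5.3 kcal/mol too high. For the step from end to end, the calculation places a reaction energy of -22.6 kcal/mol in electronic energy between the minima at the two ends of the path at ωB97M-V/def2-TZVP//B3LYP-D3(BJ)/def2-SVP in the gas phase.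

Now the geometry of the two bonds in play. The bond that breaks starts from O4-C6 at 1.52 Å at the reactant end of the path, and the saddle point has O4-C6 at 2.16 Å at the transition state. The forecast of 1.95 Å for O4-C6 turned out 0.21 Å too short. The new bond ends at N8-C3 at 1.45 Å at the product end of the path, and the saddle point has N8-C3 at 2.54 Å at the transition state. The forecast of 2.20 Å for N8-C3 turned out 0.34 Å too short.

Next we change the yardstick: by bond order is meant the Wiberg bond order in the IAO basis, by charge the IAO charge, at B3LYP-D3(BJ)/def2-SVP. Around the ring, C1 has a bond order of 1.54 for C1-O4 at the transition state and a bond order of 2.37 for N8-C1. Along the chain we read a bond order of 1.34 for C6-C5 and a bond order of 1.58 for C5-C3. The oxygen of the cyanate shows -0.31 e on O4 at the reactant end of the path and -0.43 e on O4 at the transition state. Its nitrogen shows -0.34 e on N8 at the reactant end of the path and -0.45 e on N8 at the transition state.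

Back to the bond that forms and the bond that breaks, where the saddle point has a bond order of 0.15 for N8-C3 and a bond order of 0.24 for O4-C6. N8-C3 has covered 15% of the way to its product bond order, while O4-C6 has covered 69% of the way to its product bond order. Along the path N8-C3 lags behind O4-C6. The calculation assigns a synchronicity of 0.36 at the transition state. The two forming and breaking bonds have made 42% of their change in bond order on average at the transition state. The blind forecast that the transition state would be early does not hold: the saddle point is central.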